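On the left of `O=[C:2]=[CH:7]/[CH:1]=[CH:9]\[CH:8]=[CH:3]\C1CCCC1>>O=[C:2]1[CH:7]=[CH:1][CH:9]=[CH:8][C@H:3]1C1CCCC1`, C2 carries the oxygen through a double bond and has C7 as its one carbon neighbour, while C3, at the other end of the open chain, carries one hydrogen and a cyclopentyl group. As drawn, from left to right, this step is a six-electron ring closure of a dienylketene to a cyclohexa-2,4-dienone. The reactant is an unbranched chain of six carbons, running C2, C7, C1, C9, C8, C3, with the cyclopentyl group as its one substituent, and each of C7, C1, C9 and C8 carries one hydrogen. The product is a six-membered carbocycle in which C2 is a ketone carbon bonded to C3 and C7. In that ring, C3 is bonded to C2, C8, the cyclopentyl group and one hydrogen, and it is drawn with a defined configuration. The one new bond is C2-C3, and it closes the ring. C2-C7 drops to a single bond, C1-C9 drops to a single bond, and C8-C3 drops to a single bond. C7-C1 rises to a double bond, and C9-C8 rises to a double bond. As drawn, no bond breaks. Electronic energies in the gas phase are used throughout; only the level of the energy changes: the geometries are those of B3LYP-D3(BJ)/def2-SVP; by reaction energy is meant the difference between the minima at the two ends of the path. For this step the calculation gives a reaction energy of -26.9 kcal/mol at M06-2X/def2-TZVP and of -29.2 kcal/mol at ωB97M-V/def2-TZVP; the shift is -2.3 kcal/mol. Among the 67 steps counted for this class, the shift has a median of -2.0 kcal/mol, eight of ten from -2.4 kcal/mol to -1.8 kcal/mol; this step, one of those counted, lies inside that span. With a further step of this class in hand, take 2.0 kcal/mol off the value at M06-2X/def2-TZVP, and the result estimates its reaction energy at ωB97M-V/def2-TZVP, give or take 0.4 kcal/mol, that span's farthest reach from its median; that margin is on the change of level alone. Worked on this step, -26.9 kcal/mol less 2.0 kcal/mol makes -28.9 kcal/mol, against -29.2 kcal/mol at ωB97M-V/def2-TZVP; the difference, 0.3 kcal/mol, is inside the margin.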